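What does this step do to its atoms, and what does its barrier tell me about a further step of the same sort?

Good question; take the drawing first, with the groups on and next to the reacting atoms: `C/[N:9]=[C:4](\N)[NH:2][C:1](=O)O>>[H]/[N:2]=[C:4](\N)[N:9](C)[C:1](=O)O`. The bonds that change in this step: a carbon-nitrogen bond forms, a carbon-nitrogen bond breaks, a carbon-nitrogen single bond becomes a double bond and a carbon-nitrogen double bond becomes a single bond; the members of its class, steps that start from one molecule, drawn from a public data set and recomputed here, share this pattern. Of a structure only the changing bonds, and which of them have an atom in common, decide on membership; 9 non-hydrogen atoms is the largest member's size.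

The molecule on the left is a guanidine, with three nitrogens on the central carbon C4. N9 carries a methyl group and is double-bonded to C4. N2 is single-bonded to C4, carries one hydrogen and bears the carboxyl group. The carbon of that group is C1, which holds a carbonyl oxygen and a hydroxyl group. The third nitrogen on C4 is an amino group.

Now label the changes. Two bonds at C1 change: N2-C1 breaks and C1-N9 forms. At C4, N2-C4 rises to a double bond and C4-N9 drops to a single bond. At the saddle point, C1, N2, C4 and N9 form a ring of four atoms. In the product, N9 bears both the methyl group and the carboxyl group, and N2 is an imine nitrogen bearing one hydrogen.

B3LYP-D3(BJ)/def2-SVP for energies, geometries and harmonic frequencies alike, an ideal gas at 298.15 K and 1 atm; in this class one molecule passes through the saddle point, and barriers count from the minimum at the reactant end of the path. To the electronic barrier are added the changes in zero-point energy and thermal enthalpy and the entropy term, which is minus the temperature times the change in entropy. This step has an electronic barrier of 33.0 kcal/mol; in free energy it stands at 32.4 kcal/mol: a correction of -0.6 kcal/mol. 76 steps counted for the class: a median correction of -1.8 kcal/mol, four in five between -3.2 kcal/mol and -0.7 kcal/mol; this step's correction lies over that range. With only the electronic barrier of a further step in hand: take off 1.8 kcal/mol, keep 1.4 kcal/mol as margin; at least four of five counted steps lay inside. Here: 31.2 kcal/mol with the median correction, 32.4 kcal/mol by the calculation: 1.2 kcal/mol apart, inside the margin; the margin is the longer of that range's two sides from the median, so a step beyond the end nearer the median can still lie inside it.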